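On seeing `C/[C:7](=[N:3]\O)[C@@H:6](C)[C:2](N)=O` beside `C/[CH:6]=[C:7](/C)[N:3](O)[C:2](N)=O`, the forecaster thought of a shift of the carbamoyl group across three atoms. The drawn structures show what has to happen. The amide carbon C2 is bonded to the saturated carbon C6 in the reactant and to the oxime nitrogen N3 in the product. C6-C2 breaks and C2-N3 forms. The double bond drawn between C7 and N3 in the reactant is drawn between C6 and C7 in the product. The hydroxyl group stays on N3 throughout, and the reacting atoms C2, C6, C7 and N3 close a ring of four atoms at the transition state.

The forecaster reasoned that a migration through such a ring would be costly, since the migrating carbon would have to keep partial bonding to both ends while the oxime's double bond reorganised. It reasoned that an acyl carbon should move more easily than an alkyl carbon would, since the carbonyl carbon could accept the lone pair of the nitrogen. The forecaster argued that the amide nitrogen would support positive character developing on the migrating carbon. A carbon-carbon single bond would still have to be largely given up, and the forecaster expected the carbon left behind to be compensated only as it became an alkene carbon. The barrier was therefore expected to be high. On the energy balance the forecaster judged that the bonds traded should roughly cancel. With no push in either direction, the transition state was expected to be central. Both partial bonds were expected to be long, with the forming bond guessed somewhat shorter than the breaking one, since the forecaster pictured the acyl carbon already bending toward the nitrogen.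

The geometry of the optimised saddle point comes before the energy. The bond to be given up starts from a C6-C2 distance of 1.54 Å at the reactant end of the path, and the calculation finds a C6-C2 distance of 2.14 Å at the transition state. For this bond, the forecast of 2.05 Å for C6-C2 was 0.09 Å too short, which counts as a hit. The new bond to nitrogen shows a C2-N3 distance of 1.58 Å, to be set beside a C2-N3 distance of 1.40 Å at the product end of the path. The blind forecast of 1.95 Å for C2-N3 at the transition state was 0.37 Å too long. The saddle point carries a single imaginary frequency of 447i cm-1, and within that mode C6-C2 makes up 84% of the stretching of the two forming and breaking bonds in the imaginary mode.

How far the bonding has changed is a separate question from the distances. Here bond orders are Wiberg bond orders in the IAO basis and charges are IAO charges. By this count C2-N3 has covered 66% of the way to its product bond order at the transition state, and C6-C2 has covered 58% of the way to its product bond order. The two ring bonds that only change their order stand at a C6-C7 bond order of 1.15 and a C7-N3 bond order of 1.57. For the pair of bonds made and given up, the two forming and breaking bonds have made 62% of their change in bond order on average. As to where the saddle point lies along the path, the blind forecast that the transition state would be central does not hold: this is a late transition state.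

The energies remain, and a convention is needed for them: barriers are counted from the minimum at the reactant end of the path; unless something else is named they are given in electronic energy, in the gas phase, at B3LYP-D3(BJ)/def2-SVP. The two minima are connected by a reaction energy in electronic energy between the minima at the two ends of the path at B3LYP-D3(BJ)/def2-SVP in the gas phase that comes to 8.3 kcal/mol. At this level the step is more uphill than the rough balance that the forecaster expected. Passage through the ring of four atoms costs a barrier of 67.2 kcal/mol in electronic energy above the minimum at the reactant end of the path at B3LYP-D3(BJ)/def2-SVP in the gas phase. Concerning that height, the blind forecast of 48.0 kcal/mol for the barrier in electronic energy above the minimum at the reactant end of the path at B3LYP-D3(BJ)/def2-SVP in the gas phase was 19.2 kcal/mol too low.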